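Which bonds have to be made and which broken in `Clc1ccc(C[C:8]#[CH:6])cc1.Cl[B:7](Cl)[Cl:9]>>Clc1ccc(C/[C:8](=[CH:6]/[B:7](Cl)Cl)[Cl:9])cc1`? C6-B7 and C8-Cl9 are the new bonds, and B7-Cl9 is lost. That makes two bonds that form and one that breaks.

Where does each atom end up? B7 carries three chlorine atoms on the left and two on the right, where C6 is its third neighbour. Cl9 passes from B7 to C8. C6 keeps its hydrogen, and C8 keeps the methylene group that ties it to the benzene ring. That ring and its own chlorine atom are drawn alike on both sides. Between C6 and C8 the drawing has a triple bond on the left and a double bond on the right.

The step drawn here, read from left to right, is a haloboration of an alkyne, boron and the halogen adding to one side over four centres.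

Where does the geometry come from? The saddle point and the minima on both sides were optimised at B3LYP-D3(BJ)/def2-SVP, and every other level here is a single point on those geometries. That leaves several questions open. How high is the barrier at the geometry's own level? What do M06-2X/def2-TZVP and PBE0-D3(BJ)/def2-TZVP give for this saddle point? What happens to the energy between the two sides of the step? And how far does each barrier stand from the value at the geometry's own level?

The barrier comes first. The setting, unless another is named: electronic energy, B3LYP-D3(BJ)/def2-SVP, the gas phase, with a barrier measured from the separated molecules. For this saddle point the calculation gives a barrier of 8.2 kcal/mol above the separated molecules, in electronic energy at B3LYP-D3(BJ)/def2-SVP in the gas phase.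

What do the single points give? The next one yields a barrier of 15.1 kcal/mol above the separated molecules, in electronic energy at M06-2X/def2-TZVP//B3LYP-D3(BJ)/def2-SVP in the gas phase. The remaining one yields a barrier of 7.8 kcal/mol above the separated molecules, in electronic energy at PBE0-D3(BJ)/def2-TZVP//B3LYP-D3(BJ)/def2-SVP in the gas phase.

Now the two ends of the step, reactants on one side and the drawn product on the other. The computed value for the geometry's own level is a reaction energy that comes to -24.4 kcal/mol between the separate, relaxed molecules of the two sides, in electronic energy at B3LYP-D3(BJ)/def2-SVP in the gas phase. The first single point yields a reaction energy that comes to -19.0 kcal/mol between the separate, relaxed molecules of the two sides, in electronic energy at M06-2X/def2-TZVP//B3LYP-D3(BJ)/def2-SVP in the gas phase. The second yields a reaction energy that comes to -25.8 kcal/mol between the separate, relaxed molecules of the two sides, in electronic energy at PBE0-D3(BJ)/def2-TZVP//B3LYP-D3(BJ)/def2-SVP in the gas phase.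

How far apart do the barriers stand? In electronic energy in the gas phase, the change from B3LYP-D3(BJ)/def2-SVP to M06-2X/def2-TZVP//B3LYP-D3(BJ)/def2-SVP raises the barrier, counted from the separated molecules, by 6.9 kcal/mol. Then, for PBE0-D3(BJ)/def2-TZVP, in electronic energy in the gas phase, the change from B3LYP-D3(BJ)/def2-SVP to PBE0-D3(BJ)/def2-TZVP//B3LYP-D3(BJ)/def2-SVP moves the barrier, counted from the separated molecules, by 0.4 kcal/mol: the two values count as about the same.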